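`C[C:2]1=[C:9](c2ccncc2)[CH2:1][N:5]=[N:7][CH2:6]1`

Look at the ring first. C2 carries a methyl group, and C9, its double-bond partner, carries a pyridine ring. C1 is a methylene carbon next to C9, and C6 is a methylene carbon next to C2. Each of these two methylene carbons is bonded to one nitrogen of the nitrogen-nitrogen double bond, N7-N5. The reaction as drawn is `C[C:2]1=[C:9](c2ccncc2)[CH2:1][N:5]=[N:7][CH2:6]1>>C[C:2]([C:9](c1ccncc1)=[CH2:1])=[CH2:6].[N:5]#[N:7]`.

As drawn, from left to right, this step is a retro-Diels-Alder loss of dinitrogen from a 3,6-dihydropyridazine to a diene.

C1-N5 and C6-N7 break. C1-C9 and C2-C6 each rise to a double bond, C9-C2 drops to a single bond, and N7-N5 rises to a triple bond. What stays open is the saddle point on the way there. How high is it? Which kind of energy does the count use, and from where does the count start?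

An energy needs a convention before it means anything. The level is ωB97M-V/def2-TZVP//B3LYP-D3(BJ)/def2-SVP in the gas phase and the energies are given in electronic energy, unless something else is named; a barrier is counted from the reactant at its lowest located minimum. The step faces a barrier of 14.5 kcal/mol in electronic energy above the reactant at its lowest located minimum at ωB97M-V/def2-TZVP//B3LYP-D3(BJ)/def2-SVP in the gas phase.

What happens to that figure once the vibrations enter? With zero-point energy, the step has a barrier of 12.7 kcal/mol in electronic energy with zero-point energy above the reactant at its lowest located minimum at ωB97M-V/def2-TZVP//B3LYP-D3(BJ)/def2-SVP in the gas phase. Going from electronic energy to electronic energy with zero-point energy at B3LYP-D3(BJ)/def2-SVP in the gas phase lowers the barrier, counted from the reactant at its lowest located minimum, by 1.8 kcal/mol.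

Enthalpy is the next kind of energy. The enthalpy of activation is the difference in enthalpy between the saddle point and the reactant. For this step the calculation arrives at a barrier of 12.8 kcal/mol in enthalpy above the reactant at its lowest located minimum at ωB97M-V/def2-TZVP//B3LYP-D3(BJ)/def2-SVP in the gas phase.

And the free energy? The harmonic treatment brings a barrier of 12.7 kcal/mol in free energy (harmonic, 1 atm) above the reactant at its lowest located minimum at ωB97M-V/def2-TZVP//B3LYP-D3(BJ)/def2-SVP in the gas phase. Going from electronic energy to free energy (harmonic, 1 atm) at B3LYP-D3(BJ)/def2-SVP in the gas phase lowers the barrier, counted from the reactant at its lowest located minimum, by 1.9 kcal/mol. The treatment of the low modes is a further choice, and it brings a barrier of 12.6 kcal/mol in free energy (low modes after Grimme, 1 atm) above the reactant at its lowest located minimum at ωB97M-V/def2-TZVP//B3LYP-D3(BJ)/def2-SVP in the gas phase.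

The standard state is the remaining choice. The harmonic treatment then comes out as a barrier of 12.7 kcal/mol in free energy (harmonic, 1 M) above the reactant at its lowest located minimum at ωB97M-V/def2-TZVP//B3LYP-D3(BJ)/def2-SVP in the gas phase. The low-mode treatment comes out as a barrier of 12.6 kcal/mol in free energy (low modes after Grimme, 1 M) above the reactant at its lowest located minimum at ωB97M-V/def2-TZVP//B3LYP-D3(BJ)/def2-SVP in the gas phase.

From where does the count start? The reactant is one molecule, so no second partner enters the count. The path itself offers a starting point of its own, and a count from there gives a barrier of 14.5 kcal/mol in electronic energy above the minimum at the reactant end of the path at ωB97M-V/def2-TZVP//B3LYP-D3(BJ)/def2-SVP in the gas phase.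

Where does the step lead?

The step ends with a reaction energy in electronic energy between the minima at the two ends of the path at ωB97M-V/def2-TZVP//B3LYP-D3(BJ)/def2-SVP in the gas phase that comes to -35.4 kcal/mol.

The same step shows a reaction energy in electronic energy between the minima at the two ends of the path at B3LYP-D3(BJ)/def2-SVP in the gas phase that comes to -30.3 kcal/mol.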